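`Fc1cc(F)cc([C:8]2=[C:4](Cl)[C@@H:2]3CC[C@H:6]2[C:9]3=[O:3])c1`

In the reactant the carbonyl carbon C9, double-bonded to O3, spans the two bridgehead carbons C2 and C6, each of which bears one hydrogen, and the alkene carbons next to those bridgeheads carry a chlorine atom on C4 and a difluorophenyl ring on C8: `Fc1cc(F)cc([C:8]2=[C:4](Cl)[C@@H:2]3CC[C@H:6]2[C:9]3=[O:3])c1>>[O+:3]#[C-:9].Fc1cc(F)cc([C:8]2=[CH:6]CC[CH:2]=[C:4]2Cl)c1`. The step drawn here, read from left to right, is a cheletropic loss of carbon monoxide from a cyclic ketone to a diene.

The reactant is a single molecule, a bridged bicyclic ketone with seven carbons in its ring framework, and its carbonyl group forms a one-carbon bridge. The product side holds two molecules. One is carbon monoxide, made up of C9 and O3. The other is a six-membered carbocycle with a conjugated diene, in which C2 and C6 are the terminal carbons and C4 and C8 the inner ones. Two bonds break, C2-C9 and C6-C9, and both belong to C9. The bond between C9 and O3, drawn double in the reactant, is drawn triple in carbon monoxide, with a formal positive charge on O3 and a formal negative charge on C9. In the ring, C2-C4 rises to a double bond, C8-C6 rises to a double bond, and C4-C8 drops to a single bond. Every pair of atoms bonded in the diene is already bonded in the reactant. C2 and C6 are stereocentres as drawn in the reactant; in the diene each is an alkene carbon with one hydrogen. The two fluorine atoms of the aryl ring on C8 both stand meta to the point of attachment.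

Geometries, harmonic frequencies and energies are all computed at B3LYP-D3(BJ)/def2-SVP in the gas phase; both reaction energies are taken between the separate, relaxed molecules of the two sides, the reactant side's energy being taken off the product side's; in this class one molecule becomes two. This step has an electronic reaction energy of 13.6 kcal/mol; with zero-point energy it stands at 9.3 kcal/mol: a correction of -4.3 kcal/mol. The correction is a change in zero-point energy, the energy that every vibration keeps even at absolute zero: one molecule ends as two, so some vibrations have turned into free motion, and the product side holds less zero-point energy. For the 8,144 computed steps of whatever class in which one molecule becomes two, the largest with 24 non-hydrogen atoms, -3.8 kcal/mol is the median correction, and from -5.0 kcal/mol to -2.4 kcal/mol lie four in five; a step of an unknown class can go by this: take 3.8 kcal/mol off its electronic reaction energy, give or take 1.4 kcal/mol. Within the class, over 454 counted steps, the correction has its median at -4.1 kcal/mol; -4.3 kcal/mol to -3.8 kcal/mol holds four of five; this step's own correction lies at the lower end of that range. To estimate the reaction energy with zero-point energy of a further step of this class, take 4.1 kcal/mol off its electronic reaction energy and allow 0.3 kcal/mol, as far as that range reaches from the median; a margin here is on the correction alone, not on the reaction energy's own accuracy. On this step the coarser rule gives 9.8 kcal/mol against 9.3 kcal/mol computed: 0.5 kcal/mol apart, inside the coarser rule's margin of 1.4 kcal/mol. By the class's rule the estimate is 13.6 kcal/mol less 4.1 kcal/mol, or 9.5 kcal/mol: a gap of 0.2 kcal/mol to the computed 9.3 kcal/mol, inside that rule's margin of 0.3 kcal/mol; on this step the class's rule is the closer of the two. For steps of this kind the more reliable ωB97M-V/def2-TZVP puts the electronic reaction energy about 5 kcal/mol lower than B3LYP-D3(BJ)/def2-SVP does, which would make it about +9 kcal/mol for this step.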